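Reading the groups off the drawing, here is the step: `CCC[C@H:7]1[CH2:3][C:4](=O)[O:8]1>>CCC[CH:7]=[O:8].O=[C:4]=[CH2:3]`. C7 carries a propyl chain and one hydrogen, and it is the one stereocentre of the lactone. C3, next to it, is a bare methylene with two hydrogens. C4 carries the exocyclic carbonyl oxygen, and O8 is the ring oxygen, bonded to C7 and C4.

As drawn, from left to right, this step is a [2+2] cycloreversion of a beta-lactone to a ketene and a carbonyl compound.

The reactant `CCC[C@H:7]1[CH2:3][C:4](=O)[O:8]1` is a four-membered lactone: the ring runs C7, C3, C4, O8 and back to C7. Its six carbons are the three in the ring and the three of the propyl chain. The propyl chain is the one substituent on the ring apart from the carbonyl oxygen; C3 and C4 carry no carbon group.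

Two ring bonds break, C3-C7 and O8-C4, and they lie opposite each other in the ring. The other two ring bonds stay: C3-C4 rises to a double bond, and C7-O8 rises to a double bond. No bond forms between atoms that were apart in the reactant.

The ring is gone and two molecules stand in its place. One is the aldehyde `CCC[CH:7]=[O:8]`: C7 bears the propyl chain, its hydrogen and the double bond to O8, and it is no longer a stereocentre. The other is ketene, `[CH2:3]=[C:4]=O`, with no substituent: C3 is a terminal methylene, and C4 bears two double bonds and no hydrogen.

The geometries come from B3LYP-D3(BJ)/def2-SVP; the barriers, electronic energies in the gas phase, count from the reactant at its lowest located minimum. From M06-2X/def2-TZVP to ωB97M-V/def2-TZVP this step's barrier goes from 57.5 kcal/mol to 57.8 kcal/mol: by +0.3 kcal/mol. The class's own record, 161 steps computed alike: a median move of +0.7 kcal/mol, eight of ten from +0.1 kcal/mol to +1.6 kcal/mol: this step lies inside that span. For a next step of this class computed alike: add the class's median to the barrier at M06-2X/def2-TZVP and allow for 0.9 kcal/mol: so near the sum came to the barrier at ωB97M-V/def2-TZVP in eight of ten or more of these steps. This step's own sum, 58.2 kcal/mol, misses its barrier at ωB97M-V/def2-TZVP by 0.4 kcal/mol: within the allowance.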